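`FC(F)(F)[C:7]#[N+:5][S-:6].c1csc([CH:9]=[O:8])c1`

The two reactions differ in one group, the one on C7: a trifluoromethyl group in `FC(F)(F)C#[N+][S-]`, a hydrogen atom in `C#[N+][S-]`. The other reactant is the same in both, `O=Cc1cccs1`. With the trifluoromethyl group the reaction as drawn is `FC(F)(F)[C:7]#[N+:5][S-:6].c1csc([CH:9]=[O:8])c1>>FC(F)(F)[C:7]1=[N:5][S:6][C@@H:9](c2cccs2)[O:8]1`, and with hydrogen it is `[CH:7]#[N+:5][S-:6].c1csc([CH:9]=[O:8])c1>>c1csc([C@H:9]2[S:6][N:5]=[CH:7][O:8]2)c1`. Two bonds form, C7-O8 and S6-C9. O8-C9 drops to a single bond, and C7-N5, drawn triple in the reagent, is drawn double in the product. Each product holds a five-membered ring. The varied group stands directly on a reacting atom, at one end of the new bond C7-O8; S6, the other reagent atom that forms a bond, lies two bonds away from C7.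

What does this exchange do to the barrier? Does it touch the new bond at C7 alone, or S6-C9 as well? How evenly do the two bonds change, and where does the step end?

All energies below follow one convention: the level is ωB97M-V/def2-TZVP//B3LYP-D3(BJ)/def2-SVP in the gas phase and the energies are given in electronic energy, unless something else is named; a barrier is counted from the separated molecules. In the calculation, going from the hydrogen member to the trifluoromethyl member lowers the barrier in electronic energy above the separated molecules at ωB97M-V/def2-TZVP//B3LYP-D3(BJ)/def2-SVP in the gas phase by 3.2 kcal/mol, from 8.0 kcal/mol to 4.8 kcal/mol.

The next place to look is the saddle point of each member, and the transition state is early in both members. For the progress of the bonds, the bond orders are of Wiberg's kind, in the IAO basis, at B3LYP-D3(BJ)/def2-SVP. The bond to ask about at the outset is C7-O8, on the carbon that carries the varied group, and then S6-C9. How far has each come in the two members? The two members are about the same in the mean share of their change in bond order that the two forming bonds have made, the share of its change in bond order that C7-O8 has made and the share of its change in bond order that S6-C9 has made, all at the transition state. Within the hydrogen member, at the transition state of the hydrogen member, C7-O8 and S6-C9 are about equally far along. As for the evenness of the change, the synchronicity at the transition state of the hydrogen member, 0.94, is larger than that at the transition state of the trifluoromethyl member, 0.87.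

For the end of the step, the reaction energy in electronic energy between the separate, relaxed molecules of the two sides at ωB97M-V/def2-TZVP//B3LYP-D3(BJ)/def2-SVP in the gas phase for the hydrogen member, -37.7 kcal/mol, is higher than that for the trifluoromethyl member, -42.4 kcal/mol.

The pair of barriers can also be set beside the pair from the method that optimised the structures. There, in the calculation, the barrier in electronic energy above the separated molecules at B3LYP-D3(BJ)/def2-SVP in the gas phase for the hydrogen member, 4.2 kcal/mol, is higher than that for the trifluoromethyl member, 0.7 kcal/mol.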